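How high must this substrate and the fluorophenyl nitrile oxide climb to reach their transition state? Let us put the whole step on the board: `N#Cc1c(c(C[CH:3]=[CH2:1])c(Nc2ccc(OCC)cc2)n2c1ccn2)N[C@H]1CNCCC1.c1cc([C:5]#[N+:6][O-:9])ccc1F>>n12c(c(c(N[C@@H]3CCCNC3)c(c2Nc2ccc(OCC)cc2)C[C@@H:3]2[CH2:1][C:5](=[N:6][O:9]2)c2ccc(F)cc2)C#N)ccn1`. Read left to right, the step is a cycloaddition of a nitrile oxide to a terminal alkene.

We begin with what the drawing gives us. On the left, C1 and C3 share a double bond. C1 is the terminal methylene carbon and carries nothing but hydrogens. C3 carries one further methylene group, and that group hangs on a ring carbon flanked by two ring carbons that each bear an amine nitrogen. In the other partner, C5 carries the fluorophenyl ring and is triply bonded to N6; N6 is drawn with a positive charge and O9 with a negative one. On the right, C1-C5 and C3-O9 are new bonds, and a five-membered ring has closed. C1-C3 becomes single. C5-N6 is drawn as a double bond there. N6-O9 is drawn single on both sides, so does it change at all? And how far have the new bonds come at the saddle point? The origin of both energies and geometries is OrbMol v2 (a neural network potential). The potential approximates ωB97M-V with def2-TZVPD. A small network trained on similar steps at the potential's target DFT level corrected both geometries and energies.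

Let us fix our terms: the charges and the Wiberg bond orders are those of GFN2-xTB. The transition state shows lengths of 2.13 Å for C1-C5 and 2.35 Å for C3-O9. Beside these we set C1-C5 at 1.50 Å in the path's last minimum and C3-O9 at 1.45 Å at the end of the path. Which new bond has come further in bond order? We read C1-C5 with a bond order of 0.28 at the transition state and C3-O9 with a bond order of 0.18. And what of the bonds within the two partners? Here we have C1-C3 with a bond order of 1.68, C5-N6 with a bond order of 2.04 and N6-O9 with a bond order of 1.37.

Which partner gives electrons? We see that the substrate has given up electron density at the transition state, and the fluorophenyl nitrile oxide has taken up electron density at the transition state.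

Now for the climb we asked about. Throughout, gas-phase electronic energy is meant, counted from the complex of both partners. The climb comes out as an 18.8 kcal/mol barrier. And where does the step finish? Next comes an energy of reaction of -42.6 kcal/mol from the first minimum to the last. The start is one located arrangement of the partners, in one conformer, which need not be the lowest.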